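In `COC(=O)[C:3]1=[C:8](COC(C)=O)[CH2:9][N:1]=[N:2][CH2:6]1>>COC(=O)[C:3]([C:8](COC(C)=O)=[CH2:9])=[CH2:6].[N:1]#[N:2]`, which bonds have to be broken and made, and what barrier does the step carry?

As drawn, from left to right, this step is a retro-Diels-Alder loss of dinitrogen from a 3,6-dihydropyridazine to a diene. Two bonds have to be broken, C9-N1 and C6-N2, and no new bond joins two atoms that are unbonded in the reactant. The other changes are changes of bond order among atoms that are already neighbours. The reactant is a six-membered ring, read round as N1, N2, C6, C3, C8, C9 and back to N1. It is drawn with a double bond between the two nitrogens and another between C3 and C8. C6 and C9 are methylene carbons, each bonded to one ring nitrogen. C3 bears the methyl ester group through its carbonyl carbon. C8 bears an acetoxymethyl group, a methylene carbon bonded to the oxygen of an acetate.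

Now follow the electrons' bookkeeping on the product side. N2-N1 rises to a triple bond, and those two atoms make up dinitrogen. C9-C8 rises to a double bond. C3-C6 also rises to a double bond. C8-C3 drops to a single bond. The organic product is an open chain of four carbons, read as C9, C8, C3, C6. Its two end carbons, C9 and C6, each carry two hydrogens and no substituent, and its two inner carbons, C8 and C3, each carry one substituent.

As its zero a barrier has the reactant at its lowest located minimum; the geometries are those optimised in the gas phase, and a solvent model enters by single-point energies on them; every barrier here is an electronic energy at B3LYP-D3(BJ)/def2-SVP. This step's barrier is 9.2 kcal/mol in the gas phase and 10.4 kcal/mol in a conductor-like polarizable continuum model of acetonitrile, a shift of +1.2 kcal/mol with the change of medium. Taking the 345 counted steps of the class together, the barrier shifts by a median of +1.9 kcal/mol, in eight of ten steps by +0.8 kcal/mol to +2.3 kcal/mol; this step is one of the counted; it lies within that span. With a further step of the class in view, the class's rule gives that step's barrier in the conductor-like model of acetonitrile as the one in the gas phase plus 1.9 kcal/mol, the margin being 1.1 kcal/mol, the span's greatest distance from the median; such a margin leaves the continuum model's own error aside; more than half of the median shift is margin here (1.1 kcal/mol of 1.9 kcal/mol): the direction carries to a further step, the size much less so. On the present step 9.2 kcal/mol plus 1.9 kcal/mol comes out at 11.1 kcal/mol, beside 10.4 kcal/mol computed in the conductor-like model of acetonitrile; the two lie 0.7 kcal/mol apart, inside the margin; without the 1.9 kcal/mol of the rule the gap is 1.2 kcal/mol.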